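Start with the drawings: `[CH2:5]=[CH:7]/[C:3](=[CH:6]\[CH:1]=[C:8]=O)c1ccncc1` carries a 4-pyridyl group and `[CH2:5]=[CH:7]/[C:3](C=O)=[CH:6]\[CH:1]=[C:8]=O` a formyl group, and in everything else the two open chains are alike. Each chain starts at the ketene carbon C8, runs through C1, C6, C3 and C7, and stops at the methylene end C5. The step for the 4-pyridyl member is written out as `O=[C:8]=[CH:1]/[CH:6]=[C:3](/c1ccncc1)[CH:7]=[CH2:5]>>O=[C:8]1[CH2:5][CH:7]=[C:3](c2ccncc2)[CH:6]=[CH:1]1`. C8-C5 forms and closes the chain into a ring. C1-C6 and C3-C7 rise to double bonds, while C8-C1, C6-C3 and C7-C5 drop to single bonds. The product in each case is a six-membered ring ketone that keeps its group.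

The varied group sits on C3. C3 is one of the atoms whose bonds change order, yet neither end of the new bond carries the group: C3 is joined to C7, and C7 to C5, while three bonds lie between C3 and C8 along the other arm.

The forecaster reasoned that the group on C3 would matter in two ways. It expected the formyl group to lie in the plane of the chain in the reactant and to draw density from both arms. That conjugation would be partly interrupted at the transition state, and C5 would be a poorer partner for C8. Both effects should push up the barrier of the formyl member. The 4-pyridyl group was thought to be twisted out of the plane of the chain already in the reactant. It should then act as a spectator with a weak pull on C5. The forecaster expected the 4-pyridyl member to have the lower barrier, and it guessed a figure for the gap between the two.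

Barriers are counted from the minimum at the reactant end of the path; unless something else is named they are given in electronic energy, in the gas phase, at ωB97M-V/def2-TZVP//B3LYP-D3(BJ)/def2-SVP. The blind forecast that the 4-pyridyl member would have the lower barrier does not hold: the barrier in electronic energy above the minimum at the reactant end of the path at ωB97M-V/def2-TZVP//B3LYP-D3(BJ)/def2-SVP in the gas phase for the formyl member, 8.9 kcal/mol, is lower than that for the 4-pyridyl member, 10.6 kcal/mol. On the size of the gap, the blind forecast of 1.5 kcal/mol for the gap by which the 4-pyridyl member would lie below the other, both barriers taken in electronic energy above the minimum at the reactant end of the path at ωB97M-V/def2-TZVP//B3LYP-D3(BJ)/def2-SVP in the gas phase, came out 3.2 kcal/mol too large. Side by side, the barrier in electronic energy above the minimum at the reactant end of the path at ωB97M-V/def2-TZVP//B3LYP-D3(BJ)/def2-SVP in the gas phase of the formyl member lies 1.7 kcal/mol below that of the 4-pyridyl member.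

A chemist now wants to see the bond being made at each transition state. That bond is C8-C5, and its length is the thing to read. C8-C5 at the transition state of the 4-pyridyl member, 2.20 Å, is shorter than that bond at the transition state of the formyl member, 2.24 Å. By bond order is meant the Wiberg bond order in the IAO basis, by charge the IAO charge, at B3LYP-D3(BJ)/def2-SVP. At the two ends of that bond, the two members are about the same in the charge on C8 and the charge on C5, all at the transition state. Along the path, the transition state is early in both members.

Where the step ends is the next question. The 4-pyridyl member comes to a reaction energy of -28.5 kcal/mol in electronic energy between the minima at the two ends of the path at ωB97M-V/def2-TZVP//B3LYP-D3(BJ)/def2-SVP in the gas phase for the 4-pyridyl member. The formyl member comes to a reaction energy of -29.5 kcal/mol in electronic energy between the minima at the two ends of the path at ωB97M-V/def2-TZVP//B3LYP-D3(BJ)/def2-SVP in the gas phase for the formyl member.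

The barriers have a second reading. The 4-pyridyl member shows a barrier for the 4-pyridyl member of 6.8 kcal/mol in electronic energy above the minimum at the reactant end of the path at B3LYP-D3(BJ)/def2-SVP in the gas phase. The formyl member shows a barrier for the formyl member of 5.6 kcal/mol in electronic energy above the minimum at the reactant end of the path at B3LYP-D3(BJ)/def2-SVP in the gas phase.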